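`COC[C:2](C)=[CH2:6].FC(F)(F)[C:10](=[O:8])[O:5][OH:1]>>COC[C@@:2]1(C)[CH2:6][O:1]1.FC(F)(F)[C:10]([OH:8])=[O:5]`

`C[C:2](c1ccccc1)=[CH2:6].FC(F)(F)[C:10](=[O:8])[O:5][OH:1]>>C[C@:2]1(c2ccccc2)[CH2:6][O:1]1.FC(F)(F)[C:10]([OH:8])=[O:5]`

Taken from left to right as drawn, each of the two reactions is an epoxidation of an alkene by a peracid (the Prilezhaev reaction).

The single change between the two structures is the group on C2: a methoxymethyl group in the methoxymethyl member, a phenyl group in the phenyl member. The left-hand side of each reaction holds two molecules. One is an alkene, with a double bond between C2 and the terminal methylene carbon C6. The other is trifluoroperacetic acid, in which C10 carries a trifluoromethyl group, a double bond to O8 and a single bond to O5, and O5 is joined to the hydroxyl oxygen O1. The right-hand side holds an epoxide and trifluoroacetic acid. The ring of each epoxide has three members. Three bonds are new on the right-hand side: C6-O1 and C2-O1, which close the ring, and H1-O8. Two bonds are gone: O1-H1 and O1-O5. C6-C2 drops to a single bond. O5-C10 rises to a double bond, and C10-O8 drops to a single bond. The varied group stands directly on C2, an atom whose bonds change, on both sides: on an alkene carbon at the left, on a ring carbon of the epoxide at the right. In the methoxymethyl member, a methylene carbon joins the group to C2, and the ether oxygen is the next atom along the chain. In the phenyl member, a carbon of the benzene ring is bonded to C2.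

Structures are not part of the comparison: reactants and products are those optimised at B3LYP-D3(BJ)/def2-SVP for both levels; gas phase and electronic energy are common to the four reaction energies; one definition serves both members: right-hand side less left-hand side, taken between the separate, relaxed molecules of the two sides; lower means more negative or less positive, and a lower member is named only where the two differ by more than 1.0 kcal/mol.

For the reaction energy at B3LYP-D3(BJ)/def2-SVP the calculation returns -53.7 kcal/mol for the methoxymethyl member and -52.0 kcal/mol for the phenyl member: the methoxymethyl member is lower in reaction energy by 1.7 kcal/mol.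

The reaction energies at B3LYP-D3(BJ)/def2-TZVP are -49.8 kcal/mol (the methoxymethyl member) and -48.7 kcal/mol (the phenyl member); the difference comes to 1.1 kcal/mol, and the lower value belongs to the methoxymethyl member.

Subtracting the methoxymethyl member's reaction energy from the phenyl member's gives the energy of a formal exchange: the phenyl member's reaction forwards, the methoxymethyl member's backwards.

Putting B3LYP-D3(BJ)/def2-TZVP in place of B3LYP-D3(BJ)/def2-SVP shifts the methoxymethyl member's reaction energy by +3.9 kcal/mol and the phenyl member's by +3.3 kcal/mol; the difference was +1.7 kcal/mol and becomes +1.1 kcal/mol: a change of 0.6 kcal/mol.

For this class the count runs over 756 pairs, which draw on 492 reactions: a reaction energy shifts by 2.8 kcal/mol in the median, a difference by 0.2 kcal/mol (sizes only); eight in ten differences change by 0.5 kcal/mol at most; a lower member can be named at B3LYP-D3(BJ)/def2-SVP in 418 pairs: at B3LYP-D3(BJ)/def2-TZVP the same member is lower in 401, the other in none, and the call is too close in 17; this pair was itself counted for the class.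

If a pair is a new one of this class, take the difference as it stands at B3LYP-D3(BJ)/def2-SVP and use that value at B3LYP-D3(BJ)/def2-TZVP: eight pairs out of ten stay within 0.5 kcal/mol; the lower member stays the lower in 401 of 418 pairs that can be ranked; a difference changes by 0.2 kcal/mol in the median, a reaction energy on its own shifts by 2.8 kcal/mol: at least twice as much; the counts compare one setting with the other and give no verdict on either level.

In this pair the difference changes by 0.6 kcal/mol, outside the rule's 0.5 kcal/mol; the ranking is the same both times: the methoxymethyl member lies lower at B3LYP-D3(BJ)/def2-SVP and at B3LYP-D3(BJ)/def2-TZVP.

How often such an estimate holds was counted on some computed cases of the class; for further cases it may hold less often.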